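The question is how high the barrier is for the lactam `CN(C)C(=O)[C@H:1]1[CH2:2][N:4](C)[C:7]1=O` to fall apart into `C=CC(=O)N(C)C` and `CN=C=O`, and what the saddle point looks like.

The forecaster reasoned that the small ring would split in one event, with no intermediate and nothing added. It reasoned that the dimethylamide group on C1 should stabilise negative or radical character on C1 as C1-C7 stretched. The forecaster argued that the lone pair on N4 could donate into an emptying orbital at C7, and that a partly formed N4-C7 double bond would be welcome early. It concluded that both effects should push the same way, and that C1-C7 would be the bond far advanced at the transition state. The forecaster reasoned that the bare methylene C2 could stabilise no charge and that N4 would stay bound to it, so that C2-N4 should lag and stretch only moderately. The forecaster expected a long C1-C7 distance and a shorter C2-N4 stretch at the transition state. It judged that one bond well broken and the other not should leave the transition state central in overall progress. The forecaster thought that a ring of this kind should be hard to split, and that the amide group and the donor nitrogen should still pull the barrier down from the values of unsubstituted rings.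

Now to the computed step.

As drawn, from left to right, this step is a [2+2] cycloreversion of a beta-lactam to an alkene and an isocyanate.

As drawn, C1 carries the dimethylamide group, C7 carries the ring carbonyl oxygen, N4 carries a methyl group and C2 is a methylene. C1-C7 and C2-N4 break, and in the same step C1-C2 rises to a double bond and N4-C7 rises to a double bond.

The height of the climb comes first. For the energies, the level is B3LYP-D3(BJ)/def2-TZVP//B3LYP-D3(BJ)/def2-SVP in the gas phase and the energies are given in electronic energy, unless something else is named; a barrier is counted from the reactant at its lowest located minimum. The calculation arrives at a barrier in electronic energy above the reactant at its lowest located minimum at B3LYP-D3(BJ)/def2-TZVP//B3LYP-D3(BJ)/def2-SVP in the gas phase that comes to 51.5 kcal/mol. The blind forecast of 42.0 kcal/mol for the barrier in electronic energy above the reactant at its lowest located minimum at B3LYP-D3(BJ)/def2-TZVP//B3LYP-D3(BJ)/def2-SVP in the gas phase came out 9.5 kcal/mol too low. The two ends of the step are separated by a reaction energy in electronic energy between the separate, relaxed molecules of the two sides at B3LYP-D3(BJ)/def2-TZVP//B3LYP-D3(BJ)/def2-SVP in the gas phase that comes to 14.2 kcal/mol.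

The transition state itself has the dimethylamide carbonyl group s-cis to the forming C1-C2 double bond, and has a single imaginary frequency of 689i cm-1. Motion across the saddle point involves both ring bonds: C1-C7 makes up 76% of the stretching of the two breaking bonds in the imaginary mode, and C2-N4 makes up 24% of the stretching of the two breaking bonds in the imaginary mode.

Take the carbon-carbon ring bond, which runs from C1-C7 at 1.56 Å at the reactant end of the path to C1-C7 at 2.05 Å at the transition state. The forecast of 2.20 Å for C1-C7 came out 0.15 Å too long, which counts as a hit. Next comes the carbon-nitrogen ring bond, with C2-N4 at 1.47 Å at the reactant end of the path and C2-N4 at 2.12 Å at the transition state. The forecast of 1.85 Å for C2-N4 came out 0.27 Å too short.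

The next matter is how far the bonds have changed, and here by bond order is meant the Wiberg bond order in the IAO basis, by charge the IAO charge, at B3LYP-D3(BJ)/def2-SVP. Along the path the bonds change in one stage. The bond order of C1-C7 at the transition state, 0.34, and that of C2-N4, 0.30, are about the same. The alkene and isocyanate bonds in the making show a C1-C2 bond order of 1.36 at the transition state and an N4-C7 bond order of 1.58. C1-C7 has covered 63% of the way to its product bond order, and C2-N4 has covered 70% of the way to its product bond order. The blind forecast that C1-C7 would be far ahead of C2-N4 does not hold. The two breaking bonds have made 66% of their change in bond order on average.

Now the position of the saddle point along the path. The blind forecast that the transition state would be central does not hold: the saddle point is late. On the same geometries the more reliable ωB97M-V/def2-TZVP gives this step a barrier of 58.6 kcal/mol and a reaction energy of +21.0 kcal/mol.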